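A: Start with what the forecaster could see. It had the reactant `C=C(C)[C:2](=[O:1])[CH:6](N)[NH:7]C`, the product `C=C(C)C1(NC)OC1N`, the list of bonds that change, and the method. It had no energy, no length, no bond order.

B: Then read me the structures as drawn.

A: In the reactant, C2 is the carbonyl carbon. It carries O1, the isopropenyl group and C6. C6 carries a free amino group and the methylamino nitrogen N7. In the product, N7 sits on C2, and C2, O1 and C6 make a three-membered ring.

B: So which bonds must move?

A: N7-C2 forms, C6-O1 forms, and C6-N7 breaks. C2-O1 drops to a single bond.

B: How did the forecaster get from there to a barrier?

A: The forecaster pictured a nitrogen bridging C2 and C6 while the oxygen bends toward C6. It reasoned that three bonds would have to change at once in a compact arrangement. It thought that the amino group on C6 might weaken the breaking bond by lone-pair donation, and that N7 could attack C2 as a reasonable nucleophile. In the forecaster's view neither effect would offset the cost of the bridged arrangement. A high barrier was expected.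

B: And the look of the transition state?

A: The forecaster argued that a conjugated carbonyl would be traded for a small ring, so that the product should lie above the reactant. From that it inferred that the transition state should be late. At such a point the forecaster expected C6-N7 to be strongly stretched. It expected N7-C2 to be fairly short already.

B: Good. Now the calculation, geometry before energy. What does the saddle point look like?

A: The reacting atoms form a ring of four atoms there. The optimised structure has N7-C2 measuring 1.57 Å at the transition state.

B: Against the forecast?

A: On this forming bond, the forecast of 1.85 Å for N7-C2 came out 0.28 Å too long. For scale, the path ends with N7-C2 measuring 1.42 Å at the product end of the path.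

B: And the bond that breaks?

A: It starts with C6-N7 measuring 1.45 Å at the reactant end of the path. At the saddle point the calculation finds C6-N7 measuring 2.10 Å at the transition state. The forecast of 2.05 Å for C6-N7 came out 0.05 Å too short, which counts as a hit.

B: What moves in the imaginary mode?

A: The saddle point has a single imaginary frequency of 171i cm-1, and C6-N7 makes up 71% of the stretching of the three forming and breaking bonds in the imaginary mode.

B: The oxygen has not come up yet. Where is it?

A: The ring-closing contact shows C6-O1 measuring 2.32 Å at the transition state.

B: Lengths alone do not tell me how far each bond has come. Do you have bond orders?

A: Yes; by bond order is meant the Wiberg bond order in the IAO basis, by charge the IAO charge, at B3LYP-D3(BJ)/def2-SVP. In those terms, N7-C2 has covered 72% of the way to its product bond order at the transition state, and C6-N7 has covered 69% of the way to its product bond order.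

B: And the closure onto C6?

A: C6-O1 has covered 10% of the way to its product bond order. As for the sequence, along the path N7-C2 changes before C6-O1, and along the path C6-N7 changes before C6-O1.

B: Does that split the path into separate parts?

A: The path runs in one stage.

B: Does O1 carry charge while it waits?

A: The oxygen begins with -0.41 e on O1 at the reactant end of the path and has -0.70 e on O1 at the transition state.

B: Now the average over the bonds.

A: The three forming and breaking bonds have made 50% of their change in bond order on average. On the position of the saddle point, the blind forecast that the transition state would be late does not hold: the transition state is central.

B: Then the energies. What is the convention?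

A: One statement covers them: what follows is electronic energy at ωB97M-V/def2-TZVP on geometries from B3LYP-D3(BJ)/def2-SVP in the gas phase wherever nothing else is named, with each barrier counted from the minimum at the reactant end of the path. The two ends of the path are separated by a 14.9 kcal/mol reaction energy in electronic energy between the minima at the two ends of the path at ωB97M-V/def2-TZVP//B3LYP-D3(BJ)/def2-SVP in the gas phase.

B: How high is the climb?

A: The step has a 51.7 kcal/mol barrier in electronic energy above the minimum at the reactant end of the path at ωB97M-V/def2-TZVP//B3LYP-D3(BJ)/def2-SVP in the gas phase. As to that height, the blind forecast of 52.0 kcal/mol for the barrier in electronic energy above the minimum at the reactant end of the path at ωB97M-V/def2-TZVP//B3LYP-D3(BJ)/def2-SVP in the gas phase came out 0.3 kcal/mol too high, which counts as a hit.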